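Student: In `[H]/[N:5]=[CH:4]/C=C.C[CH2:1][CH2:2][OH:8]>>[O:8]=[CH2:2].C=C[CH:4]([NH2:5])[CH2:1]C`, which bonds change, and how far has each come at the saddle point?

Begin with the groups around the reacting atoms. The imine `[H]/[N:5]=[CH:4]/C=C` has a vinyl group on C4 and one hydrogen on N5. The alcohol `C[CH2:1][CH2:2][OH:8]` has the hydroxyl hydrogen H8 on O8, the methylene C2 next to the oxygen, and beyond it the methylene C1, which bears a methyl group. Set these beside the products `[O:8]=[CH2:2]` and `C=C[CH:4]([NH2:5])[CH2:1]C`. C1-C4 forms and H8-N5 forms. C2-C1 breaks and O8-H8 breaks. C2-O8 rises to a double bond, and C4-N5 drops to a single bond. The six reacting atoms H8, O8, C2, C1, C4 and N5 form a ring at the transition state.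

What would one expect from the structures alone? The forecaster reasoned that handing an alkyl fragment from one carbon to another is intrinsically difficult. It reasoned that the carbon-carbon sigma bond would have to be largely broken before the new carbon-carbon bond could gain strength. The forecaster judged the imine nitrogen a willing acceptor, so the hydrogen part should be easy. It expected the oxygen to push the carbon-carbon cleavage by building the carbonyl pi bond. The forecaster concluded that stretching a strong sigma bond would dominate the cost, so the barrier should be high. At the saddle point it expected the carbon-carbon bond to be stretched a great deal and the hydroxyl bond to be only moderately elongated. By loss of bond order the carbon-carbon cleavage should then stand further along than the loss of the hydroxyl bond.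

The RGD1 data set reports no path followed from this saddle point at a DFT level; it assigned the saddle point to this reaction with a trained classifier. The saddle point and the energies are the set's: electronic energies at B3LYP-D3/TZVP in the gas phase, each side as the set optimised it, each molecule on its own. Ours, at B3LYP-D3(BJ)/def2-SVP on the set's geometries, are the bond orders (Wiberg, IAO basis) and the IAO charges.

The optimised saddle point has lengths of 2.63 Å for C1-C4 and 1.06 Å for H8-N5 and 2.23 Å for C2-C1 and 1.58 Å for O8-H8 at the transition state. For the breaking carbon-carbon bond, the forecast of 2.15 Å for C2-C1 was 0.08 Å too short, which counts as a hit. The forecast of 1.18 Å for O8-H8 was 0.40 Å too short.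

How far has each bond come? On the two breaking bonds: C2-C1 stands at 59% of its change in bond order, and O8-H8 stands at 82% of its change in bond order. The blind forecast that C2-C1 would be further along than O8-H8 at the transition state does not hold: O8-H8 is further along than C2-C1 at the transition state. Of the two forming bonds, C1-C4 stands at 26% of its change in bond order at the transition state, and H8-N5 stands at 79% of its change in bond order. As for the ring as a whole, on average the four forming and breaking bonds stand at 62% of their change in bond order, and the saddle point is late.

Now the height. The calculation finds a 58.1 kcal/mol barrier above the separate reactants. On that number, the blind forecast of 48.0 kcal/mol for the barrier was 10.1 kcal/mol too low. The two sides are set apart by a reaction energy of 2.4 kcal/mol. The way back has a reverse barrier above the separate products that comes to 55.7 kcal/mol. A second calculation, at the more reliable ωB97M-V/def2-TZVP//B3LYP-D3(BJ)/def2-SVP and with each molecule at its lowest located minimum, gives this step a forward barrier of 68.3 kcal/mol.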